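`O=[C:5]=[CH:4]F.Fc1cc(F)cc([CH:2]=[O:1])c1`

On C4 of `O=[C:5]=[CH:4]F` sit one fluorine and one hydrogen, and next to it stands C5, which carries a terminal oxygen and no further substituent. This molecule is a ketene with fluorine as its sole substituent: C4 and C5 are joined by a double bond, and C5 is doubly bonded to its oxygen as well. The second reactant, `Fc1cc(F)cc([CH:2]=[O:1])c1`, is an aromatic aldehyde. Its C2 carries one hydrogen, is doubly bonded to O1 and is attached directly to a benzene ring. That ring bears two fluorine atoms, both meta to the ring carbon that holds C2, and its remaining positions hold hydrogen. In this step C4-C2 forms and C5-O1 forms; C4-C5 drops to a single bond, and C2-O1 drops to a single bond. The product is `O=[C:5]1[C@@H:4](F)[C@H:2](c2cc(F)cc(F)c2)[O:1]1`. It contains a four-membered ring. Going round that ring, the atoms are O1, C5, C4 and C2, and C2 is joined back to O1. C5 keeps the outer oxygen of the ketene as a carbonyl group, so the ring is a cyclic ester. The fluorine of the ketene stays on C4, beside its hydrogen, and C4 now stands between C5 and C2. The aryl group with its two fluorine atoms stays on C2, beside its hydrogen, and C2 now stands between C4 and O1. The fluorine and the aryl group therefore sit on adjacent ring atoms. C4 and C2 are both stereocentres in the drawn product, and the structure specifies the configuration at each.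

A card of this reaction's class is counted over 40 reactions that we have computed ourselves, each with a path that joins its two ends; each is, as drawn, a [2+2] cycloaddition of a ketene with a carbonyl compound to a beta-lactone; all of them pair a monosubstituted ketene with an aromatic aldehyde. A barrier counts from the separated molecules; all energies are electronic, at ωB97M-V/def2-TZVP//B3LYP-D3(BJ)/def2-SVP in the gas phase. On the card the middle eight tenths of the barriers run from 12.4 kcal/mol to 24.0 kcal/mol, around a median of 19.0 kcal/mol. Tried on its own members, each left out in turn, the median of the others misses the calculated barrier by 3.7 kcal/mol on the mean; 30% of these estimates lie within two kcal/mol. For this reaction the estimate, the median of the other members, is 19.1 kcal/mol. Calculated, the barrier is 11.3 kcal/mol. That lies under the lower end of the span of the card's middle eight tenths. The estimate came out 7.8 kcal/mol too high, a miss larger than the card's mean error of 3.7 kcal/mol. At the saddle point, C4-C2: between 2.45 Å and 2.60 Å in eight of ten of the card's reactions, 2.54 Å by the card's estimate, 2.57 Å in the calculation; C5-O1: between 1.62 Å and 1.78 Å in eight of ten of the card's reactions, 1.70 Å by the card's estimate, 1.76 Å in the calculation. Judged by how far the bond changes have come, the transition state is early.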